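The bonds to be made and broken in `C[O:4][C:6]Cl.CCC[SiH:5](C)C>>CCC[Si:5](C)(C)[C@H:6](Cl)[O:4]C` are C6-Si5, C6-H5 and Si5-H5.

The step drawn here, read from left to right, is an insertion of a singlet carbene into the Si-H bond of a hydrosilane.

What are the two molecules on the left? `C[O:4][C:6]Cl` is chloro(methoxy)carbene, with C6 as its carbene carbon and O4 as the oxygen of its methoxy group. `CCC[SiH:5](C)C` is dimethyl(propyl)silane, and H5 is the one hydrogen on Si5.

What stands on the right? `CCC[Si:5](C)(C)[C@H:6](Cl)[O:4]C` is one molecule, [chloro(methoxy)methyl]dimethyl(propyl)silane, and it holds every atom of the two on the left.

Which bonds are new there? C6-Si5 forms, and this bond joins the carbene carbon to the silicon. C6-H5 forms too, on the same carbon.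

Which bond is gone? Si5-H5 breaks, and the former H5 is bonded to C6 on the right. In the drawing Si5 has C6 as a neighbour in place of H5.

What does this make of C6? It is drawn with two bonds on the left and four on the right. On the right its four substituents all differ, C6 is a stereocentre, and the drawing gives it one configuration.

A reaction energy here is the product side's energy less the reactant side's, taken between the separate, relaxed molecules of the two sides; in this class two molecules become one; the level is B3LYP-D3(BJ)/def2-SVP in the gas phase, for geometries and harmonic frequencies too; ideal gases, 1 atm for each species, 298.15 K: so the free energies are defined; the entropy term is the step's change of entropy times minus the temperature, and entropy that is lost gives that term a plus sign. This step has an electronic reaction energy of -66.1 kcal/mol; in free energy it stands at -49.6 kcal/mol: a correction of +16.5 kcal/mol. The entropy term, taken alone, is +12.5 kcal/mol: joining two molecules into one turns translation and rotation into vibration; what is left of the correction, +4.0 kcal/mol, is zero-point energy and thermal enthalpy. Across all classes, over 30,148 computed steps in which two molecules become one (none larger than 28 non-hydrogen atoms), +18.1 kcal/mol is the median correction, and from +16.0 kcal/mol to +19.8 kcal/mol lie four in five; where no class is known, the rule by the count of molecules serves: add 18.1 kcal/mol to the electronic reaction energy and keep a margin of 2.1 kcal/mol. That count is mostly of cycloadditions, though, and a whole class of any kind can lie outside its margin, often at about 15 kcal/mol. Narrowed to this class (41 counted steps) the median correction is +16.6 kcal/mol and four in five fall between +15.4 kcal/mol and +18.3 kcal/mol; this step lies inside that range. The class's own rule puts the reaction energy in free energy of a further step of the class at its electronic reaction energy plus 16.6 kcal/mol, margin 1.7 kcal/mol, that range's farthest reach from its median, which covers at least four in five of the counted steps; such a margin covers the correction alone and says nothing of how accurate either reaction energy is. On this step the rule by the count of molecules gives -48.0 kcal/mol against -49.6 kcal/mol computed: 1.6 kcal/mol apart, inside the count's margin of 2.1 kcal/mol. By the class's median, -66.1 kcal/mol plus 16.6 kcal/mol, the estimate for this step is -49.5 kcal/mol: a gap of 0.1 kcal/mol to the computed -49.6 kcal/mol, inside the class's margin of 1.7 kcal/mol; the nearer estimate is the class's.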